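On the drawn step, `C[Si](C)(C)[C@@H:6]1[C:9](=O)[CH:7]=[C:8]1c1ccccn1>>C[Si](C)(C)/[CH:6]=[C:8](\c1ccccn1)[CH:7]=[C:9]=O`, C6 carries the trimethylsilyl group and one hydrogen. Its ring neighbour C8 carries a six-membered ring of five carbons and one nitrogen, joined through a carbon next to that nitrogen. C7 carries one hydrogen, and C9 carries the carbonyl oxygen.

What kind of ring holds these groups? The reactant is a four-membered ring with one ketone carbon and one carbon-carbon double bond: a cyclobutenone. As drawn, the double bond joins C7 and C8, while the saturated carbon C6 links C8 to the carbonyl carbon C9. C6 is also the one stereocentre of the reactant.

Which ring bond has to go? The product is an open chain, so one bond of the ring must break, and the labels name it: C9-C6 breaks. This is the bond between the carbonyl carbon and the carbon that bears silicon.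

What becomes of the other ring bonds? C9-C7 rises to a double bond, and C7, C9 and the oxygen now form a ketene. C8-C6 rises to a double bond as well, in the same step. C7-C8 drops to a single bond, and it now links the ketene unit to the new alkene.

What does the product look like as drawn? It is a vinylketene. C6 keeps its hydrogen and its silyl group, but it is now an alkene carbon and no longer a stereocentre. The drawn double bond between C6 and C8 has the trimethylsilyl group on the same side as the nitrogen-bearing ring, across from the ketene arm. The nitrogen-bearing ring and the silicon-carbon bonds stand unchanged on both sides of the arrow.

How high is the saddle point of this ring opening?

Each number in a solvent rests on single points at the gas-phase geometries, in electronic energy at B3LYP-D3(BJ)/def2-SVP, and is set against the gas phase; the barrier is counted from the minimum at the reactant end of the path; up to 0.5 kcal/mol counts as about the same. The calculation gives this ring opening a barrier of 24.8 kcal/mol in the gas phase.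

For acetonitrile, the conductor-like model raises the barrier by 1.4 kcal/mol; SMD raises it by 1.5 kcal/mol.

For toluene, the conductor-like model raises the barrier by 0.8 kcal/mol; SMD raises it by 1.1 kcal/mol.

Of the two solvents in the conductor-like model, acetonitrile gives the higher barrier, by 0.6 kcal/mol.

By charge is meant the IAO charge. The labelled atoms are C6, C7, C8 and C9, the carbons of the ring as drawn: C9-C6 breaks, C9-C7 and C8-C6 each rise to a double bond, and C7-C8 drops to a single bond. At the transition state the labelled atoms bear 0.16 e more charge, signs aside, than at the reactant end of the path. In every 100 steps computed alike whose labelled atoms bear over 0.10 e more charge, signs aside, at the transition state, acetonitrile in the conductor-like model lowers the barrier in 62, raises it in 17 and leaves it about the same in 21: this step belongs to the 17 with the higher barrier; in SMD acetonitrile raises this step's barrier.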